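What the forecaster could see: the structures, the bonds that change, the level and the medium. What it could not see: any number from the calculation. The drawn step: `c1c(OC)ccc(c1)/C=C/c1c(cc(cc1)/C=C/c1cc([c:5](OC)[cH:6][cH:7]1)C(F)(F)F)O.[CH3:8]>>[C@H:6]1([CH3:8])[CH:7]=C(/C=C/c2cc(O)c(/C=C/c3ccc(cc3)OC)cc2)C=C(C(F)(F)F)[C:5]1OC`. The drawing shows an addition of a small carbon radical to a carbon of a six-membered aromatic ring.

Reading the drawing first. The substrate has three six-membered rings joined by two carbon-carbon double bonds. The ring under attack bears a methoxy group on C5 and a trifluoromethyl group on the ring carbon next to C5. C6 carries hydrogen and sits between C5 and C7. The carbon of the methyl radical is C8. C6-C8 forms, while C6-C5 and C7-C6 each drop to a single bond. In the product C6 carries hydrogen and C8.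

Now the forecast, from my notes on its reasoning. The forecaster expected the ring's loss of aromatic stabilisation to give the step a real barrier. It reasoned that the unpaired spin would spread over C5, C7 and the ring carbon para to C6. The forecaster reasoned that the styryl arm would sit on a node of the radical, so the long conjugation should help less than at other ring positions. It thought the methoxy group would give some stabilisation through its lone pair. The forecaster argued that the trifluoromethyl group would lower the ring's acceptor orbitals, and it expected this to suit a slightly nucleophilic methyl radical. Methoxy donation should offset part of that effect. The forecaster expected little hindrance at C6 with only hydrogen there. It concluded that the barrier should be close to that for a simple arene or slightly lower. The transition state should be early, with a long forming bond and little distortion at C6.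

On to the calculation. Barriers start from the isolated molecules, as gas-phase electronic energy. The source of structures and energies is the neural network potential OrbMol v2.

For the step as a whole there is a reaction energy that comes to -14.1 kcal/mol between the isolated, relaxed molecules of both sides. The climb to the transition state brings a barrier that comes to 9.6 kcal/mol. The blind guess of 7.5 kcal/mol for the barrier lies 2.1 kcal/mol under the calculated value. The barrier rests on one starting conformer.

Next, the ring around the attacked carbon. The methoxy side gives C6-C5 measuring 1.39 Å at the reactant end, then C6-C5 measuring 1.42 Å at the saddle point, then C6-C5 measuring 1.50 Å at the end of the path. The other side gives C7-C6 at 1.38 Å in the path's first minimum, then C7-C6 measuring 1.41 Å in the transition structure, then C7-C6 measuring 1.50 Å at the path's end.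

That leaves the new bond. The product has C6-C8 of length 1.55 Å in the path's last minimum, and the saddle point has C6-C8 of length 2.16 Å at the saddle. The forecast of 2.30 Å for C6-C8 is 0.14 Å longer than the calculated value. The potential aims to copy ωB97M-V in def2-TZVPD. The energy of the separated reactants was raised by four tenths of a kcal/mol, to match DFT on related steps.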